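Given `CC[C:9](C)=[N+:5]=[N-:3].CC(=O)OCC[C:1]#[CH:2]>>CC[C@@:9]1(C)[N:5]=[N:3][C:1](CCOC(C)=O)=[CH:2]1`, the forecaster thought of C9 as the nucleophilic end of the dipole, since two alkyl groups should raise its electron density. It reasoned that the terminal carbon C2 should be the more electrophilic and less substituted end of the triple bond. The step drawn here, read from left to right, is a 1,3-dipolar cycloaddition of a diazo compound to an alkyne. In the names used from here on, partner A is `CC[C:9](C)=[N+:5]=[N-:3]`, which bears N3, N5 and C9, and partner B is `[CH:2]#[C:1]CCOC(C)=O`, which bears C1 and C2.

The drawn structures fix what has to change. C9 carries a methyl and an ethyl group and is doubly bonded to N5, which is joined to the terminal nitrogen N3. C1 bears a two-carbon chain that ends in an acetate ester, and C2 is the alkyne carbon with the hydrogen. In the product C9-C2 and N3-C1 are new bonds, C9-N5 drops to a single bond, C1-C2 drops from a triple to a double bond, and C9, N5, N3, C1 and C2 make up a ring of five atoms.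

The forecaster reasoned that the two alkyl groups should make the dipole more reactive toward an unactivated alkyne. It reasoned that the alkyne would bring no strongly withdrawing group to ease the climb. The forecaster guessed one figure for the barrier above the complex of the two partners. The forecaster expected the forming C9-C2 bond to be the shorter of the two at the saddle point, since bond formation should follow the electronics. It expected both forming bonds to stay long. The forecaster assumed an exothermic step whose saddle point would keep much of the reactant geometry. It concluded that the transition state would be early.

The first question for the calculation is how many stages the reaction needs. The path has a single stage. At the saddle point the reacting atoms form a ring of five atoms. For the carbon-carbon contact, the optimised structures have C9-C2 measuring 1.50 Å at the product end of the path and C9-C2 measuring 2.23 Å at the transition state. The forecast of 2.25 Å for C9-C2 is 0.02 Å longer than the calculated value and counts as a hit. The carbon-nitrogen contact comes next, with N3-C1 measuring 1.44 Å at the product end of the path and N3-C1 measuring 2.38 Å at the transition state. The forecast of 2.55 Å for N3-C1 is 0.17 Å longer than the calculated value.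

How far the bonds have come needs a measure of its own: the bond orders are of Wiberg's kind, in the IAO basis and the charges are IAO charges, at B3LYP-D3(BJ)/def2-SVP. Among the multiple bonds of the reactants, the saddle point shows C9-N5 with a bond order of 1.29 at the transition state, C2-C1 with a bond order of 2.57 and N5-N3 with a bond order of 2.27. C9-C2 has made 29% of its change in bond order, and N3-C1 has made 21% of its change in bond order. The two forming bonds have made 25% of their change in bond order on average, with a synchronicity of 0.84 at the transition state. The blind forecast that the transition state would be early holds: the transition state is early.

The next question is the flow of charge between the two partners. Partner A has given up 0.12 e of charge at the transition state, and partner B has taken up 0.12 e of charge at the transition state. The carbon end of the dipole shows C9 with a charge of -0.06 e at the reactant end of the path against C9 with a charge of 0.04 e at the transition state.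

Energies come now. Unless something else is named, barriers are counted from the complex of the two partners and given in electronic energy, in the gas phase, at ωB97M-V/def2-TZVP//B3LYP-D3(BJ)/def2-SVP. Reaching the saddle-point geometry has a price for each partner. The electronic distortion energy of partner B at B3LYP-D3(BJ)/def2-SVP in the gas phase, 9.5 kcal/mol, is smaller than that of partner A, 14.9 kcal/mol. Set against that price stands an electronic interaction energy of -19.0 kcal/mol between the two distorted partners at the transition state at B3LYP-D3(BJ)/def2-SVP in the gas phase. The step as a whole comes with a reaction energy of -56.1 kcal/mol at ωB97M-V/def2-TZVP//B3LYP-D3(BJ)/def2-SVP in the gas phase, in electronic energy, between the minima at the two ends of the path. There remains the height of the climb itself. Keeping the structures of the saddle point and of the minima on both sides as B3LYP-D3(BJ)/def2-SVP gave them, the barrier in electronic energy above the complex of the two partners in the gas phase is 13.6 kcal/mol at B3LYP-D3(BJ)/def2-SVP, 15.3 kcal/mol at M06-2X/6-311+G(d,p), 12.5 kcal/mol at PBE0-D3(BJ)/def2-SVP, 17.2 kcal/mol at ωB97X-D/def2-TZVP and 15.1 kcal/mol at ωB97M-V/def2-TZVP. The blind forecast of 15.0 kcal/mol for the barrier in electronic energy above the complex of the two partners at ωB97M-V/def2-TZVP//B3LYP-D3(BJ)/def2-SVP in the gas phase lies 0.1 kcal/mol under the calculated value and counts as a hit.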